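What does this step do to the ring, and how high is its barrier: `CC(=O)N(C)[C:9]1=[CH:5][CH2:8][C:1](=[O:2])[CH2:7]1>>CC(=O)N(C)[C:9]([CH:5]=[CH2:8])=[CH2:7].[C-:1]#[O+:2]`?

Start with the groups on the reacting atoms. The ring has five members, C9, C5, C8, C1 and C7, and C7 is joined back to C9. C1 is the carbonyl carbon of a ketone, doubly bonded to O2, and a methylene group stands on each side of it, C8 on one and C7 on the other. C5 and C9 share the ring's carbon-carbon double bond. C5 carries one hydrogen. C9 carries the substituent of the ring, a nitrogen that also bears a methyl group and an acetyl group. From C9 the way to C1 runs through C7 on one side and through C5 and C8 on the other.

Now the right-hand side of the reaction. It holds two molecules: carbon monoxide, made of C1 and O2, and an open chain of four carbons, C7, C9, C5 and C8, with the nitrogen group still on C9. C1 has left both its ring neighbours, so two bonds break: C8-C1 and C7-C1. That leaves C8 and C7 as the two methylene ends of the chain. Every carbon keeps its hydrogens. C8-C5 rises to a double bond, C9-C7 rises to a double bond, and the ring's double bond C5-C9 drops to a single bond. The product is a diene with the nitrogen on an inner carbon, C9. C1-O2 rises to a triple bond as drawn. All of these changes belong to the same step, and the barrier is the cost of reaching its saddle point.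

Each number in a solvent rests on single points at the gas-phase geometries, in electronic energy at B3LYP-D3(BJ)/def2-SVP, and is set against the gas phase; the barrier is counted from the minimum at the reactant end of the path; up to 0.5 kcal/mol counts as about the same. For this loss of carbon monoxide the calculation finds a barrier of 52.0 kcal/mol in the gas phase. For acetonitrile, the conductor-like model raises the barrier by 2.0 kcal/mol; SMD raises it by 4.0 kcal/mol. For toluene, the conductor-like model raises the barrier by 1.1 kcal/mol; SMD raises it by 3.1 kcal/mol. Of the two solvents in the conductor-like model, acetonitrile gives the higher barrier, by 0.9 kcal/mol. Charges are IAO charges. The labelled atoms are the five ring carbons C1, C5, C7, C8 and C9 and the oxygen O2 of the reactant as drawn; at them C8-C1 and C7-C1 break, C8-C5 and C9-C7 rise to double bonds, C5-C9 drops to a single bond and C1-O2 rises to a triple bond. The labelled atoms bear 0.43 e less charge, whatever its sign, at the transition state than at the reactant end of the path. Of every 100 steps computed alike whose labelled atoms bear over 0.10 e less charge, signs aside, at the transition state, acetonitrile in the conductor-like model lowers the barrier in 31, leaves it about the same in 37 and raises it in 32: this step is one of the 32 with the higher barrier; in SMD acetonitrile raises this step's barrier.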